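Notes to self on a nitrogen shift. What the forecaster could see: the two drawn structures, the list of bonds that change, the level and the medium. What it could not see: any number from the calculation.

The reactant is `C[C:7](C)=[C:4](N)[C:1](=O)[NH:3]C` and the product is `C[C:7](C)([C:4](N)=[C:1]=O)[NH:3]C`. In the reactant N3 is bonded to the carbonyl carbon C1, C1 is bonded to C4, and C4 is double-bonded to C7, which carries two methyl groups. In the product N3 sits on C7. N3-C7 forms and N3-C1 breaks. C4-C7 drops to a single bond, and C1-C4 rises to a double bond. The reacting atoms N3, C1, C4 and C7 make a ring of four atoms at the transition state.

Now the forecast. The forecaster pictured N3 bridging C1 and C7 in a tight four-membered arrangement. It reasoned that a shift of a single atom across three carbons in one go is orbitally disfavoured, so the barrier should be very high. The forecaster argued that the gas phase would offer nothing to ease charge separation. It thought that the amino group on C4 would give no help to the nitrogen in leaving C1. On the energy balance, the forecaster judged the reactant to be a very stable amide and expected the ketene product to lie well above it. The forecaster inferred that the transition state should therefore look like the product. It expected the breaking bond to be largely gone and the forming bond to be well advanced. It guessed that the breaking bond would be the longer of the two.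

Then the calculation, geometry before energies. The saddle point shows lengths of 1.98 Å for N3-C7 and 1.53 Å for N3-C1 at the transition state. For everything on bond orders, the convention: bond orders are Wiberg bond orders in the IAO basis and charges are IAO charges, at B3LYP-D3(BJ)/def2-SVP on the data set's geometries. At the nitrogen the calculation gives an N3-C7 bond order of 0.48 at the transition state and an N3-C1 bond order of 0.83. In the carbon frame it gives a C4-C7 bond order of 1.16 and a C1-C4 bond order of 1.34. On how far each has come: N3-C7 stands at 47% of its change in bond order, and N3-C1 stands at 28% of its change in bond order. As an average, the two forming and breaking bonds have made 37% of their change in bond order on average. The calculation also gives a synchronicity of 0.75 at the transition state.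

For the energies, the convention: the level is B3LYP-D3/TZVP in the gas phase and the energies are given in electronic energy, unless something else is named; a barrier is counted from the reactant as the data set optimised it on its own. The RGD1 data set gives the energies, at B3LYP-D3/TZVP; ours, on the set's geometries, are the bond orders and charges, at B3LYP-D3(BJ)/def2-SVP; the set assigned the saddle point to this reaction with a trained classifier, and it reports no path followed from it at a DFT level. The climb comes out as a barrier in electronic energy at B3LYP-D3/TZVP in the gas phase (above the reactant as the data set optimised it on its own) that comes to 58.0 kcal/mol. Between the two sides the calculation gives a 32.8 kcal/mol reaction energy in electronic energy at B3LYP-D3/TZVP in the gas phase (between the molecules of the two sides, each as the data set optimised it on its own). For the back reaction it gives a reverse barrier of 25.2 kcal/mol in electronic energy at B3LYP-D3/TZVP in the gas phase (above the product as the data set optimised it on its own).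

Verdicts, item by item. On the barrier: the blind forecast of 58.0 kcal/mol for the barrier in electronic energy at B3LYP-D3/TZVP in the gas phase (above the reactant as the data set optimised it on its own) is exactly the calculated value and counts as a hit. On the forming bond: the blind forecast of 1.95 Å for N3-C7 at the transition state is 0.03 Å shorter than the calculated value and counts as a hit. On the breaking bond: the forecast of 2.05 Å for N3-C1 is 0.52 Å longer than the calculated value. On the position of the saddle point: the blind forecast that the transition state would be late does not hold: the saddle point is early.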